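`Fc1cc(F)cc([N+:3]([CH-:6][CH:8]=[CH2:2])=[CH2:1])c1`

Two methylene ends are the reacting atoms, C1 on N3 and C2 on C8, and N3 also carries a difluorophenyl ring whose two fluorines both stand meta to the nitrogen. The step as drawn is `Fc1cc(F)cc([N+:3]([CH-:6][CH:8]=[CH2:2])=[CH2:1])c1>>Fc1cc(F)cc([N:3]2[CH:6]=[CH:8][CH2:2][CH2:1]2)c1`. The step drawn here, read from left to right, is a 1,5-electrocyclisation of a C-vinyl azomethine ylide.

What is the molecule on the left? It is an open chain built on one nitrogen. N3 bears a formal positive charge and a double bond to C1. N3 is also singly bonded to C6, which bears a formal negative charge and one hydrogen. C6 is singly bonded to C8, and C8 bears one hydrogen and the double bond to C2.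

What is the molecule on the right? It is a neutral molecule with a five-membered ring that contains one nitrogen, and the ring's one double bond stands next to that nitrogen.

Which bonds are new, and which are gone? C1-C2 forms and closes the ring. No bond breaks. N3-C1 drops to a single bond. C8-C2 drops to a single bond. C6-C8 rises to a double bond.

What sits at the two ends of the new bond? Two hydrogens stand on C1 and two on C2, beside the ring atoms N3 and C8.

All energies are electronic energies in the gas phase; only the level of the energy changes: the geometries are those of B3LYP-D3(BJ)/def2-SVP; reaction energies are differences between the reactant and the product, each at its lowest located minimum. For this step the calculation gives a reaction energy of -49.1 kcal/mol at M06-2X/def2-TZVP and of -51.9 kcal/mol at ωB97M-V/def2-TZVP; the shift is -2.8 kcal/mol. Within the class, over 124 counted steps, the median shift is -3.5 kcal/mol and eight of ten fall between -4.4 kcal/mol and -2.1 kcal/mol; this step is among those counted and lies inside that span. As to a further step of the class, take 3.5 kcal/mol off the value at M06-2X/def2-TZVP, and the result estimates its reaction energy at ωB97M-V/def2-TZVP, usually to within 1.4 kcal/mol, as far as that span reaches from the median; what the margin covers is the shift's spread among the counted steps, not the error of either level. Applied to this step, the rule turns -49.1 kcal/mol into -52.6 kcal/mol (less 3.5 kcal/mol); at ωB97M-V/def2-TZVP the calculation gives -51.9 kcal/mol, a gap of 0.7 kcal/mol, inside the margin.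

How often such an estimate holds was counted on some computed cases of the class; for further cases it may hold less often.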